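Begin at the reactant end of the path, before any bond has started to change. Here is the step as drawn: `COC(=O)C[N+:4](=[CH2:8])[CH-:1]/[C:7](C)=[C:5](/C)[CH3:9]>>COC(=O)C[N:4]([CH3:8])/[CH:1]=[C:7](/C)[C:5](C)=[CH2:9]`. As drawn, from left to right, this step is a [1,6] shift of hydrogen from a methyl group, cis to the dipole on the far carbon of the vinyl group, to the methylene end of a vinyl azomethine ylide, giving an N-methyl-1-aminodiene.

Take the left side atom by atom with me. N4 carries a positive formal charge and C1 a negative one. N4 holds three carbons: the methylene carbon of the ester arm, C8 through a double bond, and C1 through a single bond. C1 bears one hydrogen and is joined to C7. C7 carries a methyl group and stands doubly bonded to C5. C5 carries a methyl group of its own and also C9, which is a methyl group too, and H9 is one of the three hydrogens on C9.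

Now turn to the right side. The former H9 sits on C8, so C8 has become a methyl group on N4. N4 and C1 carry no formal charge there. C1 keeps its hydrogen and stands doubly bonded to C7, and C5 stands doubly bonded to C9, which is now a methylene end. The ester arm looks the same on both sides.

You can now name the bonds that change. H9-C8 forms and H9-C9 breaks. Around them, C7-C1 rises to a double bond and C9-C5 rises to a double bond, while C5-C7 drops to a single bond and N4-C8 drops to a single bond.

Two conventions apply from here on. Unless something else is named, barriers are counted from the minimum at the reactant end of the path and given in electronic energy, in the gas phase, at B3LYP-D3(BJ)/def2-SVP. By bond order is meant the Wiberg bond order in the IAO basis, by charge the IAO charge.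

Watch H9 with its two carbons, C9 and C8: 1% of the way along the stretch of the path in which the bonds change, the electronic energy at B3LYP-D3(BJ)/def2-SVP in the gas phase lies 0.8 kcal/mol above the minimum at the reactant end of the path; H9-C8 measures 2.03 Å (bond order 0.08), H9-C9 measures 1.13 Å (0.86). The path runs in one stage.

Where does the transition state lie? The transition state lies at 49% of the stretch of the path in which the bonds change.

How high is that saddle point? The climb comes out as a barrier of 3.0 kcal/mol in electronic energy above the minimum at the reactant end of the path at B3LYP-D3(BJ)/def2-SVP in the gas phase. Beside it stands a barrier of 6.5 kcal/mol in electronic energy above the minimum at the reactant end of the path at ωB97M-V/def2-TZVP//B3LYP-D3(BJ)/def2-SVP in the gas phase.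

How far have the two bonds at H9 changed at that point? At the transition state the two forming and breaking bonds stand, on average, at 32% of their change in bond order; under 40% counts as early and over 60% as late, so it is early; the per cent of the stretch measures something else, the place on the way.

Back to C9 and C8, and to H9 between them in the labels of the path: 95% of the way along the stretch of the path in which the bonds change, the electronic energy at B3LYP-D3(BJ)/def2-SVP in the gas phase lies 17.5 kcal/mol below the minimum at the reactant end of the path; H9-C8 measures 1.11 Å (bond order 0.88), H9-C9 measures 1.92 Å (0.06).

The point at 95% of that stretch is not the path's end: its energy stands 7.3 kcal/mol above the minimum at the product end of the path. The calculation gives a reaction energy of -24.8 kcal/mol in electronic energy between the minima at the two ends of the path at B3LYP-D3(BJ)/def2-SVP in the gas phase.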